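Which bonds have to be made and broken in `C[c:8]1[n:11][n:3][cH:9][n:7][n:4]1.C1CC([CH:1]=[CH2:6])C1>>C[C@@:8]12[N:11]=[N:3][C@@H:9]([N:7]=[N:4]1)[CH2:6][C@H:1]2C1CCC1`?

Two bonds have to be made: C8-C1 and C9-C6. As drawn, from left to right, this step is a Diels-Alder reaction of an azine with an alkene.

Take the azine `C[c:8]1[n:11][n:3][cH:9][n:7][n:4]1` to start with. It is a six-membered ring of four nitrogens and two carbons, running C8, N11, N3, C9, N7, N4 and back to C8. Two nitrogens lie between the two carbons on either path round the ring. C8 carries the methyl group, and C9 carries a hydrogen. The alkene `[CH2:6]=[CH:1]C1CCC1` is a cyclobutane ring with a vinyl group on it. C1 is the alkene carbon bonded to the cyclobutane ring, and it bears one hydrogen; C6 is the methylene end.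

The methyl-bearing C8 is joined to C1, and the hydrogen-bearing C9 is joined to C6. As drawn, no bond is broken outright in this step. The carbon-carbon double bond C1-C6 drops to a single bond. In the azine ring, the four carbon-nitrogen bonds C8-N4, C8-N11, N7-C9 and N3-C9 each drop to a single bond, while N4-N7 and N11-N3 each rise to a double bond.

The product `C[C@:8]12[N:11]=[N:3][C@H:9]([CH2:6][C@H:1]1C1CCC1)[N:7]=[N:4]2` is a bicycle with C8 and C9 as its bridgeheads, linked by three bridges of two atoms each: N11-N3, N4-N7 and C1-C6. C8 now bears the methyl group, C1 and two nitrogens; C9 bears its hydrogen, C6 and two nitrogens.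

Electronic energies in the gas phase, barriers from the separated molecules; both levels on geometries from B3LYP-D3(BJ)/def2-SVP. From B3LYP/def2-SVP to B3LYP-D3(BJ)/def2-SVP this step's barrier goes from 20.1 kcal/mol to 8.6 kcal/mol: by -11.5 kcal/mol. Eight of ten of the 221 steps of its class computed alike show a move between -12.2 kcal/mol and -9.5 kcal/mol, with a median of -10.9 kcal/mol: this step lies inside that span. Add the class's median to a barrier at B3LYP/def2-SVP: in eight of ten or more of these steps the sum lay within 1.4 kcal/mol of the barrier at B3LYP-D3(BJ)/def2-SVP; on a next step of the class allow for as much. On this step itself 20.1 kcal/mol with the median added gives 9.2 kcal/mol, 0.6 kcal/mol from the 8.6 kcal/mol at B3LYP-D3(BJ)/def2-SVP: within that allowance.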